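Exam question: for the reaction `Cl[C:7](=[CH2:1])[CH:2]=[O:9].CO[CH:5]=[CH2:3]>>CO[C@H:5]1[O:9][CH:2]=[C:7](Cl)[CH2:1][CH2:3]1`, which bonds change, in what sequence, and how high is the barrier?

In `[CH2:1]=[C:7](Cl)[CH:2]=[O:9]`, C7 carries the chlorine and is double-bonded to the methylene end C1. C7 is also joined to C2, the aldehyde carbon, which is double-bonded to O9. In `[CH2:3]=[CH:5]OC`, C5 carries the methoxy group and is double-bonded to the methylene end C3. Two bonds form, C1-C3 and O9-C5. C7-C2 rises to a double bond. C1-C7 drops to a single bond, C2-O9 drops to a single bond and C3-C5 drops to a single bond. The product `CO[C@@H]1CCC(Cl)=CO1` holds a ring of six atoms.

The step drawn here, read from left to right, is a hetero-Diels-Alder reaction of a heterodiene with an alkene.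

From the structures alone, the forecaster reasoned that the chlorine and the carbonyl group would lower the acceptor level of the heterodiene and that the methoxy group would raise the donor level of the alkene. The methoxy group should place the density of the alkene on C3, and C1 should be the most electrophilic site of the heterodiene. C1-C3 should therefore form first, and O9-C5 should trail it. A good pairing should keep the barrier from the complex somewhat below that of a typical all-carbon case. The transition state should lie early, and the path should run in one stage with no intermediate.

The level is B3LYP-D3(BJ)/def2-SVP in the gas phase, the energies are given in electronic energy and a barrier is counted from the complex of the two partners, unless something else is named. By bond order is meant the Wiberg bond order in the IAO basis, by charge the IAO charge.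

The bonds to watch on the path are C1-C3 and O9-C5. In the calculation, once 26% of the stretch of the path in which the bonds change lies behind, the electronic energy at B3LYP-D3(BJ)/def2-SVP in the gas phase has come to 11.5 kcal/mol above the complex of the two partners; C1-C3 measures 2.11 Å (bond order 0.34), O9-C5 measures 2.67 Å (0.08).

Where does the transition state lie? The transition state lies at 35% of the stretch of the path in which the bonds change. And how far have the forming bonds come there? The blind forecast that the transition state would be early holds: at the transition state the two forming bonds stand, on average, at 33% of their change in bond order; under 40% counts as early and over 60% as late, so it is early; the per cent of the stretch measures something else, the place on the way.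

The height of this saddle point is the next matter. The climb comes out as a barrier of 18.5 kcal/mol above the complex of the two partners, in electronic energy at ωB97M-V/def2-TZVP//B3LYP-D3(BJ)/def2-SVP in the gas phase. Beside it stands a barrier of 13.1 kcal/mol above the complex of the two partners, in electronic energy at B3LYP-D3(BJ)/def2-SVP in the gas phase. The blind forecast of 14.0 kcal/mol for the barrier in electronic energy above the complex of the two partners at B3LYP-D3(BJ)/def2-SVP in the gas phase proved 0.9 kcal/mol too high, which counts as a hit.

Do C1-C3 and O9-C5 change together or one after the other? The blind forecast that C1-C3 would change before O9-C5 along the path holds: along the path O9-C5 lags behind C1-C3. In figures, C1-C3 has made half of its change by 33% of the stretch of the path in which the bonds change, and O9-C5 has made half of its change by 72% of that stretch.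

The bond to look at next is O9-C5. Once 76% of the stretch of the path in which the bonds change lies behind, the electronic energy at B3LYP-D3(BJ)/def2-SVP in the gas phase has come to 1.4 kcal/mol above the complex of the two partners; C1-C3 measures 1.57 Å (bond order 0.93), O9-C5 measures 2.01 Å (0.50). From the point at 76% of that stretch the energy has 31.0 kcal/mol yet to fall to the minimum at the product end of the path. The calculation gives a reaction energy that comes to -29.6 kcal/mol between the minima at the two ends of the path, in electronic energy at B3LYP-D3(BJ)/def2-SVP in the gas phase.

In how many stages does the path run? The blind forecast that the path would run in one stage holds: the path runs in one stage.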